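The bonds to make and break, read off the drawing: `N#Cc1cccc([C:4](=[CH2:3])[N-:7][N+:1]#[C:2]c2ccccc2)c1>>N#Cc1cccc([C:4]2=[N:7][N:1]=[C:2](c3ccccc3)[CH2:3]2)c1`. As drawn, from left to right, this step is a 1,5-electrocyclisation of an N-vinyl nitrile imine. One bond has to be made, C2-C3, and as drawn no link between two atoms is broken outright. The rest of the bookkeeping lies in the multiple bonds. C4-C3 is a double bond on the left and drops to a single bond on the right. N7-C4 is a single bond on the left and rises to a double bond on the right. C2-N1 is drawn as a triple bond on the left and as a double bond on the right.

The reactant is `[CH2:3]=[C:4]([N-:7][N+:1]#[C:2]c1ccccc1)c1cccc(C#N)c1`. Its reacting part is an open chain running C3, C4, N7, N1, C2, and the molecule is neutral overall, with a formal minus on N7 right beside a formal plus on N1. At one end of the chain, C3 is a methylene end with two hydrogens. C4 carries a phenyl ring that has a cyano group meta to C4. At the other end of the chain, C2 carries a plain phenyl ring.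

The product is `N#Cc1cccc([C:4]2=[N:7][N:1]=[C:2](c3ccccc3)[CH2:3]2)c1`, and it has no formal charges. Its new ring is five-membered, with two adjacent nitrogens and three carbons. In the product, C3 is a ring methylene bonded to both C2 and C4, and each of those two carbons keeps its aryl group and has a double bond to its ring nitrogen.

The two levels differ in how the energy is computed, not in the structures: the geometries are those of B3LYP-D3(BJ)/def2-SVP; a reaction energy is the difference between the reactant and the product, each at its lowest located minimum; all energies are electronic energies in the gas phase. From M06-2X/def2-TZVP to ωB97M-V/def2-TZVP this step's reaction energy goes from -45.5 kcal/mol to -51.6 kcal/mol; that is a shift of -6.1 kcal/mol. In this class, with 133 steps counted, the median shift is -5.8 kcal/mol, with eight of ten between -6.5 kcal/mol and -5.1 kcal/mol; among those counted, this step lies inside that span. As to a further step of the class, take 5.8 kcal/mol off its reaction energy at M06-2X/def2-TZVP to estimate the one at ωB97M-V/def2-TZVP; 0.7 kcal/mol is the margin (how far that span reaches from its median); the margin tells how well the one level can stand in for the other in this class, not how accurate either is. This step by the rule: -45.5 kcal/mol less 5.8 kcal/mol comes to -51.3 kcal/mol; at ωB97M-V/def2-TZVP the calculation gives -51.6 kcal/mol; the two values lie 0.3 kcal/mol apart, inside the margin.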